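The methoxy member: `CO[C:8]1=[CH:5][C@@H:2]2[CH:9]=[CH:10][C@@:4]1(C)[C:1](=O)[O:6]2>>CO[c:8]1[c:4](C)[cH:10][cH:9][cH:2][cH:5]1.O=[C:1]=[O:6]`. The trifluoromethyl member: `C[C@@:4]12[CH:10]=[CH:9][C@@H:2]([O:6][C:1]1=O)[CH:5]=[C:8]2C(F)(F)F>>C[c:4]1[cH:10][cH:9][cH:2][cH:5][c:8]1C(F)(F)F.O=[C:1]=[O:6]`.

The two reactions shown share their class: either one, taken from left to right as drawn, is a retro-Diels-Alder loss of carbon dioxide from the bicyclic adduct of a 2-pyrone and an alkyne.

The two reactions differ at one position: C8 carries a methoxy group in the methoxy member and a trifluoromethyl group in the trifluoromethyl member. Each left-hand side is one bicyclic molecule, a six-membered carbon ring whose atoms C2 and C4 are bridged by the lactone unit of C1 and O6. Each right-hand side holds two molecules: a substituted benzene ring and carbon dioxide, which contains C1 and O6. In both members C4-C1 and C2-O6 break, and O6-C1 rises to a double bond. The ring bonds C4-C10, C4-C8, C9-C2 and C2-C5, drawn single on the left-hand side, gain double-bond character, and C8-C5 and C10-C9, the two drawn double bonds of that ring, become bonds of the benzene ring. On the left-hand side the changed group stands on C8, an end of C8-C5 and a direct neighbour of C4, where C4-C1 breaks; C5 lies between C8 and C2, where C2-O6 breaks. On the right-hand side the group stands on C8 of the benzene ring, next to C4.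

Lower means more negative or less positive, and a lower member is named only where the two differ by more than 1.0 kcal/mol; a reaction energy is, for both members, the difference between the separate, relaxed molecules of the two sides, left-hand side subtracted from right-hand side; the same structures, those optimised at B3LYP-D3(BJ)/def2-SVP, are used at both levels; gas phase and electronic energy are common to the four reaction energies.

The methoxy member has a reaction energy of -52.1 kcal/mol at B3LYP/def2-SVP, the trifluoromethyl member one of -54.8 kcal/mol: the trifluoromethyl member is lower in reaction energy by 2.7 kcal/mol.

The reaction energies at B3LYP-D3(BJ)/def2-SVP are -46.0 kcal/mol (the methoxy member) and -48.6 kcal/mol (the trifluoromethyl member); the trifluoromethyl member's reaction energy is the lower of the two, by 2.6 kcal/mol.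

The difference, the trifluoromethyl member's reaction energy less the methoxy member's, is itself a reaction energy: that of a formal exchange, the trifluoromethyl member's reaction run forwards and the methoxy member's run backwards.

The shifts from B3LYP/def2-SVP to B3LYP-D3(BJ)/def2-SVP are +6.1 kcal/mol (the methoxy member) and +6.2 kcal/mol (the trifluoromethyl member); with its sign, the difference is -2.7 kcal/mol before and -2.6 kcal/mol after the change, 0.1 kcal/mol apart.

From 245 reactions of this class 326 pairs were formed and counted: one reaction energy shifts by 5.8 kcal/mol and a pair's difference by 0.2 kcal/mol (median sizes); in eight pairs out of ten the difference changes by 0.4 kcal/mol at most; of 248 pairs with a lower member at B3LYP/def2-SVP, that member is still the lower at B3LYP-D3(BJ)/def2-SVP in 236, the other one in none, and the call is too close in 12; this pair is part of that count.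

On a further pair from this class, estimate the difference at B3LYP-D3(BJ)/def2-SVP by the one at B3LYP/def2-SVP; eight times out of ten the two lie within 0.4 kcal/mol; the lower member stays the lower in 236 of 248 pairs that can be ranked; for a single reaction energy the median shift is 5.8 kcal/mol, two times the difference's 0.2 kcal/mol or more; the 0.4 kcal/mol reflects how the differences scatter, not how accurate either level is.

Held against that rule, this pair's difference changes by 0.1 kcal/mol, within the rule's 0.4 kcal/mol; and the trifluoromethyl member keeps the lower reaction energy from B3LYP/def2-SVP to B3LYP-D3(BJ)/def2-SVP.

How often such an estimate holds was counted on some computed cases of the class; for further cases it may hold less often.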